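Start with the bonds that have to be made and broken, named by their atom labels, and read them off the reaction as drawn: `c1ccc([C:11]2=[CH:1][CH2:10][CH2:6][CH:13]=[CH:2]2)nc1.[CH:12]#[CH:3]>>c1ccc(-[c:11]2[cH:2][cH:13][cH:6][cH:10][cH:1]2)nc1.[CH2:12]=[CH2:3]`. As drawn, from left to right, this step is a transfer of two hydrogens from a cyclohexadiene to an alkyne, drawn as one step. Which bonds are new on the right? H10-C12 and H6-C3 form. Which are gone? H10-C10 and C6-H6 break. What are you looking at on the left? One molecule is a six-membered carbon ring with C11-C1 and C13-C2 drawn as its double bonds and C2-C11 as the single bond between them. C10 and C6 are the neighbouring ring carbons outside those double bonds, and each carries two hydrogens: H10 is one of the pair on C10, H6 one of the pair on C6. C11 carries no hydrogen; it bears a pyridine ring, attached through the pyridine carbon next to the nitrogen. The other molecule is acetylene, with C12-C3 as its triple bond and one hydrogen on each of those carbons. And on the right? C12-C3 drops to a double bond in ethene, where the former H10 sits on C12 and the former H6 on C3. The six ring carbons now make the benzene ring of a phenylpyridine, with one hydrogen each on C10 and C6, and C10-C6, C10-C1, C6-C13 and C2-C11 gain double-bond character. A reaction energy is the difference between the separate, relaxed molecules of the two sides; the two levels differ in how the energy is computed, not in the structures: the geometries are those of B3LYP-D3(BJ)/def2-SVP; all energies are electronic energies in the gas phase. This step's reaction energy is -55.6 kcal/mol at B3LYP-D3(BJ)/def2-SVP and -50.1 kcal/mol at ωB97M-V/def2-TZVP: a shift of +5.5 kcal/mol. Among the 46 steps counted for this class, the shift has its median at +4.2 kcal/mol; +3.3 kcal/mol to +5.3 kcal/mol holds eight of ten; this step, one of those counted, lies over that span. For a further step in this class, its reaction energy at B3LYP-D3(BJ)/def2-SVP plus 4.2 kcal/mol stands for the one at ωB97M-V/def2-TZVP, give or take 1.1 kcal/mol (how far that span reaches from its median); that margin is on the change of level alone. Applied to this step, the rule turns -55.6 kcal/mol into -51.4 kcal/mol (plus 4.2 kcal/mol); the value computed at ωB97M-V/def2-TZVP is -50.1 kcal/mol; the difference, 1.3 kcal/mol, is outside the margin; without the median shift the two values lie 5.5 kcal/mol apart.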